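`c1(cc(cc(S(c2c3cc(ccc3[nH]c2C(=O)N[NH:3][CH:1]2[CH2:5][CH2:6][CH2:7][CH2:4][CH2:2]2)Cl)(=O)=O)c1)C)C`

Start with the rings and how they are joined. At the centre sits an indole, with chlorine on its benzene half. A sulfonyl bridge links the indole to a dimethylphenyl ring, and on the neighbouring indole carbon, the one beside the ring nitrogen, a carbonyl group begins a hydrazide chain. That chain ends at N3, and N3 is bonded to C1 of a cyclohexane ring. Here is the whole molecule: `c1(cc(cc(S(c2c3cc(ccc3[nH]c2C(=O)N[NH:3][CH:1]2[CH2:5][CH2:6][CH2:7][CH2:4][CH2:2]2)Cl)(=O)=O)c1)C)C`

Which part moves, and how? No bond forms or breaks: this is a cyclohexane ring leaving its chair. You can trace the moving atoms around the ring as C1-C2-C4-C7-C6-C5, with a further bond from C5 back to C1. Everything beyond N3 is carried along as a passenger. The origin of structures and energies is a neural network potential named OrbMol v2.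

The forecaster, seeing only the drawing, noted that every ring atom was saturated and took the motion to behave almost like that of plain cyclohexane. Leaving the chair meant forcing a stretch of the ring towards planarity, eclipsing neighbouring bonds and opening the ring angles, and this torsional and angle strain was held to set the barrier at a half-chair-like point. N3 seemed a minor matter, as it was attached through a single atom, its bulky remainder could swing away by rotation about the carbon–nitrogen and nitrogen–nitrogen bonds, and the twist-boat offered it a pseudo-equatorial site. The forecaster judged that the sulfonyl aryl group and the chloroindole sat far away, and that any weak dispersion contacts, like any hydrogen bond between the amide and sulfonyl groups, ought to persist at both ends. The twist-boat was placed well above the chair, as it kept partial eclipsing and some cross-ring crowding, and the barrier was put slightly above that of the parent ring.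

Now turn to the calculation and test those thoughts. The potential mimics ωB97M-V with def2-TZVPD. What shapes does the path connect? The two minima are a chair and a twist-boat In the chair, N3 on C1 is equatorial How does the ring pucker along the way? The total pucker of the ring goes from 0.57 Å in the chair to 0.59 Å in the transition state and to 0.79 Å in the twist-boat

Energies are gas-phase electronic energy, counted from the starting form. How costly is the way out? The path demands a climb of 11.2 kcal/mol to the saddle point. The path was followed from a single initial conformer. And how did the forecaster do? For the barrier the guess came to 10.9 kcal/mol, 0.3 kcal/mol too low.

Where does the path finish? The end lies 5.6 kcal/mol above the start. You can also read off a return barrier of 5.6 kcal/mol. And the forecast for that finish? On end minus start the forecaster offered 6.0 kcal/mol, which is 0.4 kcal/mol too high. Keep the limits of this path in view as you weigh these values. Other ways out of this chair, and the other chair, were not computed.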